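What sits on the atoms that react? The drawing has to answer that before anything else: `F[B:7](F)[CH2:9]/[CH:6]=[CH:5]/C1CCCC1>>F[B:7](F)[C@H:5](C1CCCC1)[CH:6]=[CH2:9]`. On the left, B7 carries two fluorine atoms and one carbon, the methylene carbon C9. C9 is joined to C6, and C6 is double-bonded to C5. C5 bears one hydrogen and the ring of five carbons. On the right, B7 still carries both fluorine atoms, but its carbon is now C5, the atom that bears the ring, and C6 and C9 stand at the end of the chain as a double bond.

As drawn, from left to right, this step is a 1,3-borotropic shift of an allylboron compound.

What has to change between the two sides? B7-C5 forms and B7-C9 breaks. C9-C6 rises to a double bond, and C6-C5 drops to a single bond. The boron atom ends up at the other end of the three-carbon unit.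

Where do the structures behind any energy come from? The saddle point and the minima on both sides were optimised at B3LYP-D3(BJ)/def2-SVP in gas phase, and every other level named below is a single point on those geometries. Two questions stay open. How high is the barrier at each level? And how far does each value stand from the one at the level of the geometries?

Unless something else is named, an energy here is an electronic energy at B3LYP-D3(BJ)/def2-SVP in the gas phase and a barrier is counted from the reactant at its lowest located minimum. The reference value comes first: the step faces a barrier that comes to 31.5 kcal/mol in electronic energy above the reactant at its lowest located minimum at B3LYP-D3(BJ)/def2-SVP in the gas phase.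

Is that value tied to its level? The opening single point yields a barrier that comes to 34.2 kcal/mol in electronic energy above the reactant at its lowest located minimum at B3LYP/6-31G(d)//B3LYP-D3(BJ)/def2-SVP in the gas phase. The next one yields a barrier that comes to 31.3 kcal/mol in electronic energy above the reactant at its lowest located minimum at ωB97X-D/6-311+G(d,p)//B3LYP-D3(BJ)/def2-SVP in the gas phase. The remaining one yields a barrier that comes to 29.2 kcal/mol in electronic energy above the reactant at its lowest located minimum at ωB97X-D/def2-SVP//B3LYP-D3(BJ)/def2-SVP in the gas phase.

What separates the two ends of the step? The calculation has a reaction energy of 2.4 kcal/mol in electronic energy between the reactant and the product, each at its lowest located minimum at B3LYP-D3(BJ)/def2-SVP in the gas phase. The single points, in the same order, carry a reaction energy of 4.6 kcal/mol in electronic energy between the reactant and the product, each at its lowest located minimum at B3LYP/6-31G(d)//B3LYP-D3(BJ)/def2-SVP in the gas phase, then a reaction energy of 2.6 kcal/mol in electronic energy between the reactant and the product, each at its lowest located minimum at ωB97X-D/6-311+G(d,p)//B3LYP-D3(BJ)/def2-SVP in the gas phase. The remaining one carries a reaction energy of 2.2 kcal/mol in electronic energy between the reactant and the product, each at its lowest located minimum at ωB97X-D/def2-SVP//B3LYP-D3(BJ)/def2-SVP in the gas phase.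

How far, then, does each barrier stand from the reference value? Taking the levels in the same order, from B3LYP-D3(BJ)/def2-SVP to B3LYP/6-31G(d)//B3LYP-D3(BJ)/def2-SVP the barrier, counted from the reactant at its lowest located minimum, rises by 2.7 kcal/mol; both barriers are in electronic energy in the gas phase. At the next one, from B3LYP-D3(BJ)/def2-SVP to ωB97X-D/6-311+G(d,p)//B3LYP-D3(BJ)/def2-SVP the barrier, counted from the reactant at its lowest located minimum, moves by 0.2 kcal/mol: the two values count as about the same; both barriers are in electronic energy in the gas phase. At the remaining one, from B3LYP-D3(BJ)/def2-SVP to ωB97X-D/def2-SVP//B3LYP-D3(BJ)/def2-SVP the barrier, counted from the reactant at its lowest located minimum, falls by 2.3 kcal/mol; both barriers are in electronic energy in the gas phase.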